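Two bonds have to be made in `O=c1o[cH:6][cH:4][c:3](-c2ccccc2)[cH:7]1.CO[C:8]#[CH:9]>>CO[C:8]1=[CH:9][C@@H:6]2OC(=O)[C@H:7]1[C:3](c1ccccc1)=[CH:4]2`, C7-C8 and C6-C9, and four others change their order while staying in place. As drawn, from left to right, this step is a Diels-Alder reaction of a 2-pyrone with an alkyne. The pyrone `O=c1[cH:7][c:3](-c2ccccc2)[cH:4][cH:6]o1` is a six-membered ring of five carbons and one oxygen, with a carbonyl group on the carbon next to the ring oxygen. Going round from that oxygen, the ring runs through C6, C4, C3 and C7, and C7 closes back onto the carbonyl carbon. C6, C4 and C7 each carry one hydrogen, and C3 carries a phenyl group. With its double bonds placed, the ring has one at C4-C6 and one at C7-C3, and these are linked by the single bond C3-C4. C6 and C7 are the two ends of this four-carbon unit. The alkyne `[CH:9]#[C:8]OC` has a methoxy group on C8 and a hydrogen on the terminal carbon C9. The new bond C7-C8 joins the ring carbon beside the carbonyl group to the methoxy-bearing alkyne carbon, and the new bond C6-C9 joins the ring carbon beside the ring oxygen to the terminal alkyne carbon. C4-C6 and C7-C3 each drop to a single bond, C3-C4 rises to a double bond, and C8-C9 drops from a triple to a double bond. The product `CO[C:8]1=[CH:9][C@H:6]2[CH:4]=[C:3](c3ccccc3)[C@@H:7]1C(=O)O2` is a bridged bicycle. Its new six-membered carbocycle contains both remaining double bonds, and the ring oxygen and carbonyl carbon now form a lactone bridge between C6 and C7, each of which keeps its hydrogen. Geometries from B3LYP-D3(BJ)/def2-SVP; on them electronic energies in the gas phase, barriers from the separated molecules. This step's barrier is 26.1 kcal/mol at B3LYP/def2-SVP and 17.4 kcal/mol at B3LYP-D3(BJ)/def2-SVP: it moves by -8.7 kcal/mol. Of its class 77 steps are computed alike: for them that move has a median of -10.0 kcal/mol, and eight of ten lie between -11.0 kcal/mol and -8.9 kcal/mol: this step lies over the upper end of that span. A next step of this class computed alike: its barrier at B3LYP/def2-SVP plus the class's median, give or take 1.1 kcal/mol, is what to expect at B3LYP-D3(BJ)/def2-SVP: it held in eight of ten or more of these steps. For this step the sum is 16.1 kcal/mol and the barrier at B3LYP-D3(BJ)/def2-SVP 17.4 kcal/mol: 1.3 kcal/mol apart, outside the allowance; with nothing added the two barriers lie 8.7 kcal/mol apart; this step is itself among the 77 steps counted.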